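Start at the reactant end of the path, with the two partners as drawn and the product they give: `O=C1CC[N+:6](=[CH2:3])[N-:7]1.CC(C)O[CH:2]=[CH2:4]>>CC(C)O[C@@H:2]1[N:7]2C(=O)CC[N:6]2[CH2:3][CH2:4]1`. As drawn, from left to right, this step is a 1,3-dipolar cycloaddition of an azomethine imine to an alkene.

On the left stands the azomethine imine, a five-membered ring that holds two nitrogens side by side, a carbonyl group and two methylene groups. N6 carries the plus charge and a double bond out of the ring to the methylene carbon C3. N7 carries the minus charge and sits between N6 and the carbonyl carbon. The alkene has two different ends: C2 bears the isopropoxy oxygen, and C4 is the methylene end.

Reading the two sides of the drawing against each other, C3 pairs with C4, and N7 pairs with C2. Two bonds form: C3-C4 and N7-C2. C3-N6 drops to a single bond, and C4-C2 drops to a single bond as well. The carbonyl group stays on N7 and the isopropoxy group stays on C2. The product carries a second five-membered ring, which shares the nitrogen-nitrogen bond with the first. The calculation follows the exo transition state.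

A synthetic chemist wants two things from this step: the height of the hill and the order in which the new bonds are made. Now the conventions for the numbers. Unless something else is named, barriers are counted from the complex of the two partners and given in electronic energy, in the gas phase, at B3LYP-D3(BJ)/def2-SVP. Bond orders are Wiberg bond orders in the IAO basis and charges are IAO charges.

The bonds to watch are C3-C4 and N7-C2. 2% of the way along the stretch of the path in which the bonds change, the electronic energy at B3LYP-D3(BJ)/def2-SVP in the gas phase lies 3.7 kcal/mol above the complex of the two partners; C3-C4 measures 2.76 Å (bond order 0.07), N7-C2 measures 2.71 Å (0.04).

Where does the transition state lie? The transition state comes at 35% of the stretch of the path in which the bonds change. How high is it? The climb to it comes out as a barrier that comes to 9.2 kcal/mol in electronic energy above the complex of the two partners at B3LYP-D3(BJ)/def2-SVP in the gas phase. A second calculation on the same structures gives a barrier that comes to 13.3 kcal/mol in electronic energy above the complex of the two partners at ωB97M-V/def2-TZVP//B3LYP-D3(BJ)/def2-SVP in the gas phase.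

How far have the two forming bonds come at that point? At the transition state the two forming bonds stand, on average, at 29% of their change in bond order; under 40% counts as early and over 60% as late, so it is early; the per cent of the stretch measures something else, the place on the way. Which of C3-C4 and N7-C2 has come further there? At the transition state, C3-C4 is further along than N7-C2.

And over the whole stretch, do the two bonds change together or one after the other? Along the path N7-C2 lags behind C3-C4. C3-C4 reaches half of its change at 40% of the stretch of the path in which the bonds change, and N7-C2 reaches half of its change at 68% of that stretch. The path runs in one stage.

Look once more at C3-C4 and N7-C2. 99% of the way along the stretch of the path in which the bonds change, the electronic energy at B3LYP-D3(BJ)/def2-SVP in the gas phase lies 24.6 kcal/mol below the complex of the two partners; C3-C4 measures 1.54 Å (bond order 0.99), N7-C2 measures 1.58 Å (0.87). The point at 99% of that stretch is not the path's end: its energy stands 9.7 kcal/mol above the minimum at the product end of the path. Across the whole path the calculation finds a reaction energy that comes to -34.3 kcal/mol in electronic energy between the minima at the two ends of the path at B3LYP-D3(BJ)/def2-SVP in the gas phase.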